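On the drawing `C/[N:8]=[C:1](\c1cccnc1)[N:3]=[N+:7]=[N-:4]>>C[n:8]1[c:1](-c2cccnc2)[n:3][n:7][n:4]1`, the one bond to make is N8-N4, and no bonded pair of atoms comes apart. As drawn, from left to right, this step is an azide-tetrazole ring closure. The molecule on the left is an open-chain azide: C1 carries the pyridine ring through a ring carbon, N8 carries a methyl group, and N3 starts the azide chain of N3, N7 and N4. N7 bears the formal plus charge and N4, the chain end, bears the formal minus charge. Across N8-C1, the drawing puts the methyl group on the same side as the pyridine ring and the azide chain on the opposite side. N8 and N4 are the two ends of a run of five atoms, with C1, N3 and N7 between them. The molecule on the right is a tetrazole, a five-membered ring of four nitrogens and one carbon, with the methyl group on the ring nitrogen N8 and the pyridine ring on the ring carbon C1. Neither formal charge remains on the product side. In an alternating drawing of the ring, N8-C1 and N3-N7 each drop to a single bond and C1-N3 rises to a double bond. N7-N4, the end link of the azide chain, becomes a ring bond. Geometries, harmonic frequencies and energies are all computed at B3LYP-D3(BJ)/def2-SVP in the gas phase; the class is one in which one molecule becomes another; both reaction energies are differences between the reactant and the product, each at its lowest located minimum, product side less reactant side; each species counts as an ideal gas at 1 atm, 298.15 K. This step has an electronic reaction energy of -18.0 kcal/mol; in free energy it stands at -15.4 kcal/mol: a correction of +2.6 kcal/mol. The number of molecules stays the same, so translation and nearly all rotation carry over: the entropy term alone comes to +1.6 kcal/mol; zero-point energy and thermal enthalpy make up the other +1.0 kcal/mol of the correction. For the 14,077 computed steps of whatever class in which one molecule becomes another, the largest with 26 non-hydrogen atoms, the corrections centre on a median of 0.0 kcal/mol, with four in five between -1.7 kcal/mol and +2.8 kcal/mol; where no class is known, nothing is added to the electronic reaction energy; keep a margin of 2.8 kcal/mol. In this class by itself 401 steps are counted: a median correction of +2.2 kcal/mol, with four in five from +1.9 kcal/mol to +2.7 kcal/mol; this step lies inside that range. The reaction energy in free energy of a further step of this class is estimated by its electronic reaction energy plus 2.2 kcal/mol, the margin being 0.5 kcal/mol, that range's farthest reach from its median; a margin here is on the correction alone, not on the reaction energy's own accuracy. This step by the coarser rule: -18.0 kcal/mol unchanged, against -15.4 kcal/mol from the calculation, a gap of 2.6 kcal/mol, inside that rule's margin of 2.8 kcal/mol. By the class's median, -18.0 kcal/mol plus 2.2 kcal/mol, the estimate for this step is -15.8 kcal/mol: a gap of 0.4 kcal/mol to the computed -15.4 kcal/mol, inside the class's margin of 0.5 kcal/mol; here the class's rule comes nearer.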